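Here is the step as drawn, and I want you to start with the groups on its reacting atoms: `F/[CH:5]=[CH:9]/[CH:6]=[CH2:2].C=CC(=O)[CH:4]=[CH2:3]>>C=CC(=O)[C@@H:4]1[C@@H:5](F)[CH:9]=[CH:6][CH2:2][CH2:3]1`. What sits at the ends of the diene `[CH2:2]=[CH:6]/[CH:9]=[CH:5]/F`? At C5 you find a fluorine atom, and C2 is a methylene end. And on the other molecule, `C=CC(=O)[CH:4]=[CH2:3]`? This is divinyl ketone: C3 is a methylene end, and C4 carries the carbonyl group, whose carbon bears a second vinyl group. As drawn, from left to right, this step is a Diels-Alder reaction. What stands on the product side? You have one molecule there, the substituted cyclohexene `C=CC(=O)[C@H:4]1[CH2:3][CH2:2][CH:6]=[CH:9][C@@H:5]1F`. Which bonds are new? You can count two: C2-C3 forms between the two methylene ends, and C5-C4 forms between the carbon bearing fluorine and the carbon bearing the carbonyl group. These two bonds close a six-membered ring of C2, C3, C4, C5, C9 and C6. And what is gone? The double bonds of the reacting atoms: C2-C6, C9-C5 and C3-C4 each drops to a single bond, while C6-C9 rises to a double bond, the only double bond in the ring. Where do the groups end up? Fluorine on C5 and the carbonyl group on C4 stand on adjacent ring carbons, and the product is drawn with a defined configuration at both. Each reaction energy is the difference between the separate, relaxed molecules of the two sides: what the product side has, less what the reactant side has; a single level serves throughout, B3LYP-D3(BJ)/def2-SVP in the gas phase, for geometries and harmonic frequencies too; the class is one in which two molecules become one; each species counts as an ideal gas at 1 atm, 298.15 K. The correction of this step is +18.4 kcal/mol: its reaction energy is -46.3 kcal/mol in electronic energy and -27.9 kcal/mol in free energy. The entropy term alone comes to +14.5 kcal/mol: the product is one molecule where two moved and turned freely, and that motion is now vibration; zero-point energy and thermal enthalpy make up the other +3.9 kcal/mol of the correction. Class aside, over 22,021 computed steps in which two molecules become one, none larger than 28 non-hydrogen atoms, around a median of +18.1 kcal/mol, four in five of the corrections lie from +16.1 kcal/mol to +19.7 kcal/mol; a step of an unknown class can go by this: add 18.1 kcal/mol to its electronic reaction energy, give or take 2.0 kcal/mol. That count is mostly of cycloadditions, though, and a whole class of any kind can lie outside its margin, often at about 15 kcal/mol. +18.9 kcal/mol is the median correction of 4,078 counted steps of this one class; four in five of them lie from +17.3 kcal/mol to +19.7 kcal/mol; the step told here stands inside that range. The finer rule puts the reaction energy in free energy of a further step of the class at its electronic reaction energy plus 18.9 kcal/mol, margin 1.6 kcal/mol, that range's farthest reach from its median; the margins told here describe the correction's spread, not the reaction energy's accuracy. Here the rule by the count of molecules yields -28.2 kcal/mol and the calculation -27.9 kcal/mol: a gap of 0.3 kcal/mol, inside that rule's margin of 2.0 kcal/mol. The class's rule, worked likewise: -46.3 kcal/mol plus 18.9 kcal/mol gives -27.4 kcal/mol, 0.5 kcal/mol from the computed -27.9 kcal/mol, inside the class's margin of 1.6 kcal/mol; on this step the rule by the count of molecules is the closer of the two.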